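Looking at `C[N+:7](=[CH2:4])[N-:1]C(=O)C(F)(F)F.C/[CH:8]=[CH:9]/C>>C[N:7]1[CH2:4][C@H:8](C)[C@@H:9](C)[N:1]1C(=O)C(F)(F)F`, the forecaster reasoned that the cationic nitrogen N7 would enhance the electrophilic character of the methylene carbon C4. The step drawn here, read from left to right, is a 1,3-dipolar cycloaddition of an azomethine imine to an alkene. Partner A is `[CH2:4]=[N+:7](C)[N-:1]C(=O)C(F)(F)F`, which bears N1, C4 and N7, and partner B is `C/[CH:8]=[CH:9]/C`, which bears C8 and C9.

Before anything else, what can be read off the drawing? N1 carries the formal negative charge and N7 the formal positive one. N1 bears the trifluoroacetyl group, N7 bears a methyl group, and C8 and C9 bear one methyl group each. The new bonds are C4-C8 and N1-C9, and they close a five-membered ring of N1, N7, C4, C8 and C9. In the same step C4-N7 drops to a single bond and C8-C9 drops to a single bond. That much is certain from the structures alone. The drawing is silent on how the two new bonds share the work, on how far along the path the saddle point comes, and on how much energy the passage costs. Each of these has to be asked separately.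

Start with the two contacts. The forecaster reasoned that the trifluoroacetyl group would deactivate N1 as a nucleophile. It also mistakenly expected a carbon-carbon bond to form at a shorter distance than a carbon-nitrogen bond of comparable progress, whereas at equal progress a carbon-carbon bond is normally the longer. C4-C8 was therefore expected to be the more developed bond, and N1-C9 was expected to stay behind it.

Next comes the position of the saddle point. The forecaster reasoned that a strongly exothermic reaction would pull the transition state toward the reactant side, and that the developed carbon-carbon contact would bring it back to the middle.

Then there is the height of the barrier. The alkene should act as the electron donor toward the dipole. The forecaster judged that the unactivated alkene and the methyl group on N7 would both add to the barrier.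

Each of those claims now needs its number. How long is the carbon-carbon contact at the saddle point? The optimised structure has C4-C8 measuring 2.11 Å at the transition state. The forecast of 2.15 Å for C4-C8 turned out 0.04 Å too long, which counts as a hit.

What of the contact at the nitrogen end? The same structure has N1-C9 measuring 2.38 Å. The forecast of 2.35 Å for N1-C9 turned out 0.03 Å too short, which counts as a hit.

A distance needs a reference point, and the finished ring supplies one: it has C4-C8 measuring 1.54 Å at the product end of the path and N1-C9 measuring 1.48 Å.

The next question needs a definition: by bond order is meant the Wiberg bond order in the IAO basis, by charge the IAO charge, at B3LYP-D3(BJ)/def2-SVP. How far have the bonds come, then? The two new bonds stand at C4-C8 with a bond order of 0.41 at the transition state and N1-C9 with a bond order of 0.23. The two bonds drawn double in the reactants stand at C4-N7 with a bond order of 1.37 and C8-C9 with a bond order of 1.49. C4-C8 has covered 41% of the way to its product bond order, and N1-C9 has covered 23% of the way to its product bond order. On average the two forming bonds stand at 32% of their change in bond order. The blind forecast that the transition state would be central does not hold: the transition state is early.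

Has charge moved between the partners by that point? Partner B has given up 0.12 e of charge at the transition state, and partner A has taken up 0.12 e of charge at the transition state. Where on the alkene can that be seen? C8 has -0.16 e on C8 at the reactant end of the path and -0.16 e on C8 at the transition state. C9 has -0.11 e on C9 at the reactant end of the path and -0.04 e on C9 at the transition state.

Which pair of frontier orbitals belongs with that transfer? The two to compare are the HOMO of partner B at -6.6 eV at B3LYP-D3(BJ)/def2-SVP and the LUMO of partner A at -2.4 eV at B3LYP-D3(BJ)/def2-SVP. The gap from the HOMO of partner A to the LUMO of partner B at B3LYP-D3(BJ)/def2-SVP, 7.4 eV, is larger than the gap from the HOMO of partner B to the LUMO of partner A at B3LYP-D3(BJ)/def2-SVP, 4.2 eV.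

Energies remain, and they need a convention: energies are given in electronic energy at ωB97M-V/def2-TZVP//B3LYP-D3(BJ)/def2-SVP in the gas phase and a barrier is counted from the complex of the two partners, unless something else is named. What does the whole step deliver? For the passage from one end of the path to the other there is a -39.2 kcal/mol reaction energy between the minima at the two ends of the path, in electronic energy at ωB97M-V/def2-TZVP//B3LYP-D3(BJ)/def2-SVP in the gas phase.

How high is the pass on the way there? The calculation gives a 13.0 kcal/mol barrier above the complex of the two partners, in electronic energy at ωB97M-V/def2-TZVP//B3LYP-D3(BJ)/def2-SVP in the gas phase. The blind forecast of 20.0 kcal/mol for the barrier in electronic energy above the complex of the two partners at ωB97M-V/def2-TZVP//B3LYP-D3(BJ)/def2-SVP in the gas phase turned out 7.0 kcal/mol too high.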